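`O=c1o[cH:4][cH:2][cH:8][cH:7]1.CC(C)/[CH:5]=[CH:1]/C`

C7-C5 and C4-C1 are the two bonds to look for in the reaction `O=c1o[cH:4][cH:2][cH:8][cH:7]1.CC(C)/[CH:5]=[CH:1]/C>>CC(C)[C@@H:5]1[C@H:7]2C(=O)O[C@H:4]([CH:2]=[CH:8]2)[C@H:1]1C`.

The step drawn here, read from left to right, is a Diels-Alder reaction of a 2-pyrone with an alkene.

What are the two molecules? The cyclic one is a six-membered ring of one oxygen and five carbons. Its unlabelled carbon carries the carbonyl oxygen and stands between the ring oxygen and C7. C7-C8 and C2-C4 are drawn as double bonds, linked through the single bond C8-C2, and each of these four carbons bears one hydrogen. C4 is bonded to the ring oxygen. The open-chain molecule has the double bond C5-C1, drawn trans. C5 bears one hydrogen and an isopropyl group; C1 bears one hydrogen and a methyl group.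

Which atoms meet? C5, the isopropyl end, meets C7, the carbon beside the carbonyl carbon. C1, the methyl end, meets C4, the carbon beside the ring oxygen.

What becomes of the double bonds? C7-C8, C2-C4 and C5-C1 each drop to a single bond, and C8-C2 rises to a double bond. Two bonds form and none breaks.

What is new in the product? A six-membered carbon ring runs through C7, C8, C2, C4, C1 and C5, and the carbonyl carbon and the ring oxygen now form a two-atom bridge between C7 and C4.

Both barriers count from the separated molecules, at B3LYP-D3(BJ)/def2-SVP, with geometries and harmonic frequencies of that level, as ideal gases at 298.15 K and 1 atm each; in this class two molecules meet at the saddle point. Three terms lead from the electronic barrier to the free energy of activation: zero-point energy, thermal enthalpy, and minus the temperature times the entropy, each as a change. The electronic barrier of this step, 18.3 kcal/mol, becomes 33.8 kcal/mol in free energy: the correction amounts to +15.5 kcal/mol. Taken alone the entropy term amounts to +14.7 kcal/mol; joining two freely moving molecules into one unit at the saddle point trades translation and rotation for vibration. 180 steps counted for the class: a median correction of +15.5 kcal/mol, four in five between +14.8 kcal/mol and +16.3 kcal/mol; this step's correction lies inside that range. The rule to carry over: electronic barrier plus 15.5 kcal/mol gives the barrier in free energy, within 0.8 kcal/mol for at least four in five counted steps. 18.3 kcal/mol plus 15.5 kcal/mol makes 33.8 kcal/mol; computed: 33.8 kcal/mol; the gap, 0.0 kcal/mol, lies inside the margin.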